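On seeing `[CH:3]#[CH:5].Brc1ccc(O[BH:4]Oc2ccc(Br)cc2)cc1>>Brc1ccc(O[B:4](Oc2ccc(Br)cc2)[CH:3]=[CH2:5])cc1`, the forecaster thought of the boron atom and the two aryloxy groups it carries. The step drawn here, read from left to right, is a hydroboration of an alkyne by a free monomeric borane, boron and hydrogen adding to one side over four centres. In this step, partner A is `[CH:3]#[CH:5]`, which bears C3 and C5, and partner B is `Brc1ccc(O[BH:4]Oc2ccc(Br)cc2)cc1`, which bears H4 and B4. Partner A has two carbon atoms joined by a triple bond, and each carbon carries one hydrogen. In partner B, B4 is bonded to H4 and to two oxygen atoms, and each oxygen leads to a benzene ring with a bromine atom para to it. As drawn, C3-B4 forms, C5-H4 forms and B4-H4 breaks. In the product `[CH2:5]=[CH:3][B:4](Oc1ccc(Br)cc1)Oc1ccc(Br)cc1`, C3 and C5 are joined by a double bond.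

The forecaster reasoned that the oxygen lone pairs would donate strongly into the empty p orbital of boron. It reasoned that this boron would be a far weaker Lewis acid than a simple borane. The forecaster concluded that the barrier would be raised by this deactivation. The forecaster argued that electrophilic attack by boron could not run far ahead of the hydride shift. Boron and hydride should move more or less together, and the forecaster pictured a synchronous four-centre arrangement. In such a geometry C3-B4 would stay well beyond its final covalent length. C5-H4 would likewise be expected as a bond only partly formed. The forecaster judged that the transition state would lie in the central region of the path.

Three questions now stand open: the lengths of the two new bonds at the saddle point, the look of that saddle point, and the height of the climb. Geometry comes before energy in what follows.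

The path runs in one stage, and the saddle point on it has a single imaginary frequency of 590i cm-1. Take the bond that forms at boron. The optimised path ends with a C3-B4 distance of 1.56 Å at the product end of the path, and the saddle point has a C3-B4 distance of 1.76 Å at the transition state. The forecast of 2.05 Å for C3-B4 came out 0.29 Å too long. Now the bond that forms at the migrating hydrogen. The path ends with a C5-H4 distance of 1.10 Å at the product end of the path, and the saddle point holds a C5-H4 distance of 1.76 Å at the transition state. The forecast of 1.55 Å for C5-H4 came out 0.21 Å too short. The bond that breaks shows a B4-H4 distance of 1.20 Å at the reactant end of the path and then a B4-H4 distance of 1.26 Å at the transition state.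

Distances alone leave open how far each bond has come. For that question, by bond order is meant the Wiberg bond order in the IAO basis, by charge the IAO charge, at B3LYP-D3(BJ)/def2-SVP. The saddle point carries a C3-B4 bond order of 0.56 at the transition state, a C5-H4 bond order of 0.16 and a B4-H4 bond order of 0.71. The link between the two carbons of partner A stands at a C3-C5 bond order of 2.32. In terms of progress, C3-B4 has made 54% of its change in bond order, while C5-H4 has made 17% of its change in bond order and B4-H4 has made 25% of its change in bond order. The three forming and breaking bonds have made 32% of their change in bond order on average. The blind forecast that the transition state would be central does not hold: the saddle point is early. Within that saddle point, C3-B4 is further along than C5-H4 at the transition state, and along the path C3-B4 changes before C5-H4. The step is thus less synchronous than the forecaster pictured, with boron running ahead of the hydride. In the motion across the saddle point, C5-H4 makes up 82% of the stretching of the three forming and breaking bonds in the imaginary mode, while C3-B4 makes up 15% of the stretching of the three forming and breaking bonds in the imaginary mode and B4-H4 makes up 3% of the stretching of the three forming and breaking bonds in the imaginary mode.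

Charge moves between the partners as well: partner A has given up 0.27 e of charge at the transition state, and partner B has taken up 0.27 e of charge at the transition state. Atom by atom, the calculation sets C5 with a charge of -0.19 e at the reactant end of the path beside C5 with a charge of -0.02 e at the transition state. At boron it sets B4 with a charge of 0.38 e at the reactant end of the path beside B4 with a charge of 0.31 e at the transition state. As for the frontier orbitals, the gap from the HOMO of partner B to the LUMO of partner A at B3LYP-D3(BJ)/def2-SVP, 7.5 eV, is larger than the gap from the HOMO of partner A to the LUMO of partner B at B3LYP-D3(BJ)/def2-SVP, 7.1 eV.

That leaves the energies. For these, the level is PBE0-D3(BJ)/def2-TZVP//B3LYP-D3(BJ)/def2-SVP in the gas phase and the energies are given in electronic energy with zero-point energy, unless something else is named; a barrier is counted from the complex of the two partners. The energetic account opens with a reaction energy of -48.5 kcal/mol in electronic energy with zero-point energy between the minima at the two ends of the path at PBE0-D3(BJ)/def2-TZVP//B3LYP-D3(BJ)/def2-SVP in the gas phase. The cost of bending the two molecules into their saddle-point shapes comes next: the electronic distortion energy of partner B at B3LYP-D3(BJ)/def2-SVP in the gas phase, 35.2 kcal/mol, is larger than that of partner A, 6.2 kcal/mol. The 6.2 kcal/mol of electronic energy to distort partner A, the 35.2 kcal/mol of electronic energy to distort partner B and the electronic interaction energy of -19.6 kcal/mol between them add up to the barrier of 21.8 kcal/mol in electronic energy above the separated molecules at B3LYP-D3(BJ)/def2-SVP in the gas phase. For the climb from the complex, the calculation arrives at a barrier in electronic energy with zero-point energy above the complex of the two partners at PBE0-D3(BJ)/def2-TZVP//B3LYP-D3(BJ)/def2-SVP in the gas phase that comes to 23.7 kcal/mol. The blind forecast of 23.0 kcal/mol for the barrier in electronic energy with zero-point energy above the complex of the two partners at PBE0-D3(BJ)/def2-TZVP//B3LYP-D3(BJ)/def2-SVP in the gas phase came out 0.7 kcal/mol too low, which counts as a hit.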